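Look at the reaction as drawn and start with what sits on the atoms that react: `C[C:1](C)=[CH:2][CH2:8][O:4][S@@:9](=O)c1cccc([N+](=O)[O-])c1>>C[C:1](C)([CH:2]=[CH2:8])[S:9](=O)(c1cccc([N+](=O)[O-])c1)=[O:4]`. C1 carries two methyl groups and is joined by a double bond to C2, which bears one hydrogen. C8 is a methylene group between C2 and O4. O4 links this carbon chain to S9, and S9 carries a second oxygen, drawn double, and an aromatic ring with a nitro group meta to the sulfur. The step drawn here, read from left to right, is a [2,3] rearrangement of an allyl sulfinate to an allyl sulfone.

Which bonds have to change? C8-O4 breaks, and C1-S9 forms. Which carbon takes the sulfur, then? C1, the carbon with the two methyl groups, at the other end of the allyl unit from C8. What becomes of the carbon-carbon double bond? C1-C2 drops to a single bond, and C2-C8 rises to a double bond. And O4? It leaves C8, and O4-S9 rises to a double bond. In the product, you find C1 bonded to two methyl groups, to S9 and to C2, with C2 and C8 making up a vinyl group. S9 there bears two oxygens, both drawn double, along with the aromatic ring and C1. You will also see a configuration marked at S9 in the sulfinate, and none marked in the sulfone. At the saddle point, C1, C2, C8, O4 and S9 form a ring of five atoms.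

Every structure stays as optimised in the gas phase; a solvent model changes the energy alone; as its zero a barrier has the reactant at its lowest located minimum; all barriers rest on electronic energies from B3LYP-D3(BJ)/def2-SVP. This step's barrier stands at 35.9 kcal/mol in the gas phase and at 31.5 kcal/mol in a conductor-like polarizable continuum model of acetonitrile; the shift with the change of medium is -4.4 kcal/mol. Taking the 98 counted steps of the class together, the barrier shifts by a median of -3.2 kcal/mol, in eight of ten steps by -4.6 kcal/mol to -2.5 kcal/mol; this step does not belong to those counted and lies within that span. As for a further step of this class, to get the barrier in the conductor-like model of acetonitrile, take 3.2 kcal/mol off the one in the gas phase, plus or minus 1.4 kcal/mol (so far does the span reach from its median); the margin is as wide as the shift scatters in the class and says nothing of a model's accuracy. Taking this step as the case, 35.9 kcal/mol less 3.2 kcal/mol is 32.7 kcal/mol; the calculation in the conductor-like model of acetonitrile gives 31.5 kcal/mol, a distance of 1.2 kcal/mol, inside the margin; with nothing taken off the gap would be 4.4 kcal/mol.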